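Student: When someone quotes the barrier of this cycloaddition, which number do they mean?

Tutor: Look at the drawn structures before any number. In `N#C[C:6]#[N+:4][O-:8]` a cyano group sits on C6, and C6, N4 and O8 stand in a row, with a formal positive charge on N4 and a negative one on O8. In `CC(=O)O[CH:2]=[C:1](C)C` the acetoxy group sits on C2, which also bears a hydrogen, while C1 bears two methyl groups. C6-C2 forms and O8-C1 forms, so a ring closes, and the product is `CC(=O)O[C@H:2]1[C:6](C#N)=[N:4][O:8][C:1]1(C)C`. At the transition state the reacting atoms form a ring of five.

From the structures alone, the forecaster reasoned that the cyano group makes the dipole hungry for electrons and that the alkene should supply them readily. It reasoned that the better electronic pairing would join C6 to C1, so the pairing drawn here should cost something. The forecaster thought that the oxygen arriving at a carbon with two methyl groups would add a further cost. On balance the forecaster expected the reactivity of the dipole to keep the climb easy. For the reaction energy, the forecaster argued that two pi bonds would be traded for two sigma bonds in a relaxed ring, which should release a great deal of energy.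

Now the convention: what follows is electronic energy at ωB97M-V/def2-TZVP on geometries from B3LYP-D3(BJ)/def2-SVP in the gas phase wherever nothing else is named, with each barrier counted from the separated molecules. The saddle point stands as a 14.1 kcal/mol barrier in electronic energy above the separated molecules at ωB97M-V/def2-TZVP//B3LYP-D3(BJ)/def2-SVP in the gas phase. The blind forecast of 11.0 kcal/mol for the barrier in electronic energy above the separated molecules at ωB97M-V/def2-TZVP//B3LYP-D3(BJ)/def2-SVP in the gas phase lies 3.1 kcal/mol under the calculated value. Across the whole step the calculation finds a -55.0 kcal/mol reaction energy in electronic energy between the separate, relaxed molecules of the two sides at ωB97M-V/def2-TZVP//B3LYP-D3(BJ)/def2-SVP in the gas phase. On that quantity, the blind forecast of -46.0 kcal/mol for the reaction energy in electronic energy between the separate, relaxed molecules of the two sides at ωB97M-V/def2-TZVP//B3LYP-D3(BJ)/def2-SVP in the gas phase lies 9.0 kcal/mol over the calculated value.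

From where else can one count? The two partners form a complex on their way in, and the same saddle point then appears as a 19.5 kcal/mol barrier in electronic energy above the complex of the two partners at ωB97M-V/def2-TZVP//B3LYP-D3(BJ)/def2-SVP in the gas phase.

Finally, keep the geometries and change the level: the barrier in electronic energy above the separated molecules in the gas phase, always with the saddle point and the minima on both sides as optimised at B3LYP-D3(BJ)/def2-SVP, comes to 10.2 kcal/mol at B3LYP-D3(BJ)/def2-SVP, 8.2 kcal/mol at B3LYP-D3(BJ)/6-31G(d), 12.4 kcal/mol at B3LYP-D3(BJ)/def2-TZVP, 13.9 kcal/mol at M06-2X/6-31G(d) and 14.1 kcal/mol at ωB97M-V/def2-TZVP. Against the level of the geometries themselves, set against B3LYP-D3(BJ)/def2-SVP, B3LYP-D3(BJ)/6-31G(d)//B3LYP-D3(BJ)/def2-SVP lowers the barrier, counted from the separated molecules, by 2.0 kcal/mol, both in electronic energy in the gas phase. With the other basis, set against B3LYP-D3(BJ)/def2-SVP, B3LYP-D3(BJ)/def2-TZVP//B3LYP-D3(BJ)/def2-SVP raises the barrier, counted from the separated molecules, by 2.2 kcal/mol, both in electronic energy in the gas phase. For the other functional, set against B3LYP-D3(BJ)/def2-SVP, M06-2X/6-31G(d)//B3LYP-D3(BJ)/def2-SVP raises the barrier, counted from the separated molecules, by 3.7 kcal/mol, both in electronic energy in the gas phase.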